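Bonds form and break around a cobalt centre in this step: `[CoH:1]<-1(<-[P:3](C)(C)c2ccccc2)(<-[C-]#[O+])(<-[CH:2](=[CH2:4]1)CN(CCN1CCN(C)CC1)[C@H](C)c1ccc(OC)cc1)<-[C-]#[O+]>>[Co:1]([CH2:4][CH2:2]CN([C@@H](c1ccc(cc1)OC)C)CCN1CCN(CC1)C)(<-[C-]#[O+])(<-[C-]#[O+])<-[P:3](C)(c1ccccc1)C`. C2-H1 forms, and Co1-H1 and Co1-C2 pass into an agostic contact. The step is a hydride shift from cobalt to the inner carbon of a bound alkene. In the starting complex Co1 holds dimethylphenylphosphine and two carbon monoxide ligands. Co1 also holds H1 as a hydride and the alkene of C2 and C4 side-on. C4 is a terminal methylene, while C2 bears a side chain leading to a tertiary amine, whose nitrogen carries a methoxyphenylethyl group and a chain ending in a methylpiperazine ring. At the start the alkene is already lined up with the bond from Co1 to H1. On Co1, P3 starts beside H1, and at the end it still stands beside H1. The drawing leaves it out, but at the end H1 and C2 are still held by Co1, an agostic contact. Coordinates and energies come from OrbMol v2 (a neural network potential); OrbMol v2 was fitted to ωB97M-V/def2-TZVPD, and a small network trained at that level on similar steps corrected geometries and energies alike. The complex was taken as a singlet throughout.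

The forecaster had the structures, the type of step, the method and a remark on the start, but no number. The forecaster judged the metal electron-rich and saturated, and reasoned that little reorganisation was needed: H1 had only to slide onto C2 while C4 tightened its hold on Co1, through a compact arrangement of the metal, the hydrogen and the alkene carbons. It took cobalt-hydrogen bonds to be fairly weak and the hydride to move readily, and it expected a low barrier. It judged that the strongly donating phosphine made the hydride a little more mobile, while the bulk of that ligand and the substituted carbon C2 added some strain. It set aside the long amine side chain as remote, a source mainly of dispersion and conformational noise. For the product, a formally unsaturated alkyl, the forecaster reasoned that the lost alkene donation and the lost metal-hydrogen bond were repaid by a strong carbon-hydrogen bond and a metal-carbon bond at C4, and it expected a hydrogen of the chain, or perhaps the pendant amine, to fill the vacant site and leave the step somewhat downhill. From a low barrier and a downhill step it inferred a somewhat early saddle point, with H1 still held near the metal and well short of full bonding to C2.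

The zero is the starting form, with gas-phase electronic energy. The step has a 2.7 kcal/mol barrier. The barrier rests on one starting conformer. For the barrier the guess was 7.0 kcal/mol, 4.3 kcal/mol too high. Counted from the start, the final form is 5.8 kcal/mol lower, and the guess of -7.0 kcal/mol for the end minus the start came out 1.2 kcal/mol too low. In one direction, forward or back, the barrier is near the error of the method.

The lengths at the moving hydrogen come next. At the top C2-H1 is 1.64 Å, at the finish 1.18 Å. The guess of 1.70 Å for C2-H1 in the transition structure came out 0.06 Å too long. At the top Co1-H1 reads 1.50 Å; it is 1.47 Å at the outset and 1.73 Å at the finish. For Co1-H1 in the transition structure the guess was 1.53 Å, 0.03 Å too long. The alkene carbons follow. At the outset Co1-C2 is 2.24 Å, at the top 2.14 Å, at the finish 2.22 Å, and Co1-C4 goes from 2.07 Å at the top to 1.95 Å at the finish. At the top C2-C4 reads 1.40 Å; it is 1.36 Å at the outset and 1.50 Å at the finish. At the top Co1-P3 is 2.21 Å; it is 2.19 Å at the outset and 2.23 Å at the finish. The angle Co1-H1-C2 measures 86° at the top, and the angle C4-Co1-H1 is 88° at the top.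

One arrangement of the ligands was computed. No other reactive group of the molecule was tried. Zero-point energy is not part of the electronic energies, while a hydrogen moves in this step. The calculation did not choose which carbon ends on cobalt; the drawing set it.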